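`O=[C:6]1[CH2:3][C@@H:5](Br)[CH2:4]1`

Notes to self on the four-membered ketone pair. One thing changes: the group on C5. The bromo member is `O=[C:6]1[CH2:3][CH:5](Br)[CH2:4]1`, with a bromine there; the dimethylcarbamoyl member is `CN(C)C(=O)[CH:5]1[CH2:3][C:6](=O)[CH2:4]1`, with a dimethylcarbamoyl group in its place, attached through its carbonyl carbon. The labels carry over: C6 is the ring carbonyl carbon, C3 and C4 are the two methylene carbons beside it, and C5 sits across the ring from C6, bonded to C3 and C4.

The reaction splits the ring in two, written for the bromo member as `O=[C:6]1[CH2:3][C@@H:5](Br)[CH2:4]1>>O=[C:6]=[CH2:3].Br[CH:5]=[CH2:4]`. C3-C5 breaks and C4-C6 breaks. C3-C6 rises to a double bond, and C5-C4 rises to a double bond. Ketene comes away from one side, an alkene bearing the group from the other. The change sits directly on a reacting atom: C5 gives up its bond to C3 and ends in the new double bond to C4.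

Open questions for later me. What does swapping bromine for the dimethylcarbamoyl group do to the barrier? What happens at each of the two breaking bonds? Where does the step end in each member?

Barrier to start with. Convention for everything below: what follows is electronic energy at ωB97M-V/def2-TZVP on geometries from B3LYP-D3(BJ)/def2-SVP in the gas phase wherever nothing else is named, with each barrier counted from the reactant at its lowest located minimum. From the bromo member to the dimethylcarbamoyl member the barrier in electronic energy above the reactant at its lowest located minimum at ωB97M-V/def2-TZVP//B3LYP-D3(BJ)/def2-SVP in the gas phase goes down by 4.8 kcal/mol, from 60.7 kcal/mol to 55.9 kcal/mol.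

Now the transition states, one bond at a time. The bond orders are of Wiberg's kind, in the IAO basis, at B3LYP-D3(BJ)/def2-SVP. C5 carries the group, and C3-C5 is the breaking bond at that carbon. How stretched is it in each member? C3-C5 at the transition state of the bromo member, 2.63 Å, is longer than that bond at the transition state of the dimethylcarbamoyl member, 2.57 Å.

Next comes C4-C6, the breaking bond at the ring carbonyl carbon, with its C4 end bonded to C5. How does it stand against C3-C5 inside each member? C3-C5 at the transition state of the bromo member, 2.63 Å, is longer than C4-C6, 1.71 Å, and C3-C5 at the transition state of the dimethylcarbamoyl member, 2.57 Å, is longer than C4-C6, 1.74 Å. Across the pair, the two members are about the same in the C4-C6 distance, the share of its change in bond order that C3-C5 has made and the share of its change in bond order that C4-C6 has made, all at the transition state.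

Which of the two breaking bonds has moved further in each member? C3-C5 is further along than C4-C6 at the transition state of the bromo member, and C3-C5 is further along than C4-C6 at the transition state of the dimethylcarbamoyl member. And the place of the saddle point along the path? The transition state is central in both members.

Where does the step end? The reaction energy in electronic energy between the separate, relaxed molecules of the two sides at ωB97M-V/def2-TZVP//B3LYP-D3(BJ)/def2-SVP in the gas phase for the bromo member, 27.3 kcal/mol, and that for the dimethylcarbamoyl member, 28.1 kcal/mol, are about the same.

One more look at the barrier pair: the barrier in electronic energy above the reactant at its lowest located minimum at B3LYP-D3(BJ)/def2-SVP in the gas phase for the dimethylcarbamoyl member, 48.9 kcal/mol, is lower than that for the bromo member, 53.8 kcal/mol.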